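I read the bonds off `C/[N:2]=[CH:8]/[N-:1][N+:7]#[C:3]c1ccc(C(F)(F)F)cc1>>C[n:2]1[cH:8][n:1][n:7][c:3]1-c1ccc(C(F)(F)F)cc1`. C3-N2 forms, and the drawing has no bond that breaks. As drawn, from left to right, this step is a ring closure of an N-imidoyl nitrile imine to a 4H-1,2,4-triazole.

I walk the chain. N2 is double-bonded to C8, C8 is joined to N1, N1 to N7, and N7 is triple-bonded to C3. N2 and C3 are the two ends of that chain. N2 carries a methyl group. C3 carries the aryl ring with its trifluoromethyl group. N1 has the formal minus charge and N7 the formal plus charge. The product has neither charge. Its ring has five atoms: N2, C8, N1, N7 and C3. That settles the drawing.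

Now the energy. The saddle point and the minima on both sides were optimised at B3LYP-D3(BJ)/def2-SVP. Every other level is a single point on those structures. I have two questions. How high is the barrier to closing C3-N2 at each level? How large is the shift from the geometry's own level to each of the others? What follows is electronic energy at B3LYP-D3(BJ)/def2-SVP in the gas phase, with each barrier counted from the minimum at the reactant end of the path, wherever nothing else is named.

My reference is a barrier that comes to 5.9 kcal/mol in electronic energy above the minimum at the reactant end of the path at B3LYP-D3(BJ)/def2-SVP in the gas phase. I keep the structures and change the level, starting with the plain functional: that gives a barrier that comes to 6.4 kcal/mol in electronic energy above the minimum at the reactant end of the path at B3LYP/6-31G(d)//B3LYP-D3(BJ)/def2-SVP in the gas phase. Next I write down a barrier that comes to 4.7 kcal/mol in electronic energy above the minimum at the reactant end of the path at B3LYP-D3(BJ)/6-31G(d)//B3LYP-D3(BJ)/def2-SVP in the gas phase. The other functional brings a barrier that comes to 6.2 kcal/mol in electronic energy above the minimum at the reactant end of the path at M06-2X/6-31G(d)//B3LYP-D3(BJ)/def2-SVP in the gas phase.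

Now the product end of the path, with the levels in the same order. I start from a reaction energy that comes to -52.4 kcal/mol in electronic energy between the minima at the two ends of the path at B3LYP-D3(BJ)/def2-SVP in the gas phase. Then I note a reaction energy that comes to -50.9 kcal/mol in electronic energy between the minima at the two ends of the path at B3LYP/6-31G(d)//B3LYP-D3(BJ)/def2-SVP in the gas phase. The next entry is a reaction energy that comes to -54.0 kcal/mol in electronic energy between the minima at the two ends of the path at B3LYP-D3(BJ)/6-31G(d)//B3LYP-D3(BJ)/def2-SVP in the gas phase. I close this list with a reaction energy that comes to -60.5 kcal/mol in electronic energy between the minima at the two ends of the path at M06-2X/6-31G(d)//B3LYP-D3(BJ)/def2-SVP in the gas phase.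

Back to the barrier, for the second question. I set each level against the reference, one at a time. For the first pair, from B3LYP-D3(BJ)/def2-SVP to B3LYP/6-31G(d)//B3LYP-D3(BJ)/def2-SVP the barrier, counted from the minimum at the reactant end of the path, moves by 0.5 kcal/mol: the two values count as about the same; both barriers are in electronic energy in the gas phase. I move to the second pair: from B3LYP-D3(BJ)/def2-SVP to B3LYP-D3(BJ)/6-31G(d)//B3LYP-D3(BJ)/def2-SVP the barrier, counted from the minimum at the reactant end of the path, falls by 1.2 kcal/mol; both barriers are in electronic energy in the gas phase. And for the third pair, from B3LYP-D3(BJ)/def2-SVP to M06-2X/6-31G(d)//B3LYP-D3(BJ)/def2-SVP the barrier, counted from the minimum at the reactant end of the path, moves by 0.3 kcal/mol: the two values count as about the same; both barriers are in electronic energy in the gas phase.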